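Notes to self on the boat path of this degenerate sigmatropic shift. What the forecaster could see: the two drawn structures, the list of bonds that change, the shape asked for, and the method. What it could not see: any energy, any length, any bond order from the calculation.

The reaction as drawn is `FC(F)(F)[C:5](=[CH2:8])[CH2:7][CH2:9][C:6](C(F)(F)F)=[CH2:2]>>FC(F)(F)[C:5]([CH2:8][CH2:2][C:6](C(F)(F)F)=[CH2:9])=[CH2:7]`. Reactant `C=C(CCC(=C)C(F)(F)F)C(F)(F)F` and product `C=C(CCC(=C)C(F)(F)F)C(F)(F)F` are the same molecule with the atoms renumbered. C7-C9 breaks, and C8-C2 forms. C5-C7 and C9-C6 each rise to a double bond. C8-C5 and C6-C2 each drop to a single bond. The trifluoromethyl groups sit on C5 and C6, the middle carbons of the two three-carbon pieces. The six reacting atoms close a ring of six at the saddle point, and the shape is the boat.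

Now the forecast, in short. The forecaster reasoned that identical ends make the step thermoneutral, so that the saddle point should sit midway with both partial bonds equally long. It thought that the middle carbons would carry radical-like character at the saddle point. The forecaster argued, mistakenly, that a trifluoromethyl group there should stabilise such a centre somewhat (on a radical carbon the group is in fact about neutral or slightly destabilising), so it expected a tighter ring and a barrier under that of the unsubstituted diene. The forecaster assumed that the boat would cost extra against the chair, and that its partial bonds would be stretched somewhat relative to the chair. Weighing these two pulls, it guessed one common length for both partial bonds and a barrier pulled down from its figure for the parent boat.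

On to the computed geometry, starting with the new bond. The optimised saddle point has C8-C2 measuring 2.15 Å at the transition state, on the way to C8-C2 measuring 1.55 Å at the product end of the path. The blind forecast of 2.05 Å for C8-C2 at the transition state is 0.10 Å shorter than the calculated value and counts as a hit. The bond being given up starts with C7-C9 measuring 1.55 Å at the reactant end of the path, and the saddle point shows C7-C9 measuring 2.15 Å at the transition state. For this second distance, the forecast of 2.05 Å for C7-C9 is 0.10 Å shorter than the calculated value and counts as a hit.

Next question: how far along is the bonding at that point? A convention is needed for this: by bond order is meant the Wiberg bond order in the IAO basis, by charge the IAO charge, at B3LYP-D3(BJ)/def2-SVP. The two partial bonds come with a C8-C2 bond order of 0.44 at the transition state and a C7-C9 bond order of 0.44. Around the rest of the ring I find a C5-C7 bond order of 1.43, a C9-C6 bond order of 1.43 and a C8-C5 bond order of 1.43, and the sixth edge closes it with a C6-C2 bond order of 1.43. In terms of progress, on average the two forming and breaking bonds stand at 50% of their change in bond order. As to where the saddle point lies along the path, the blind forecast that the transition state would be central holds: the saddle point is central.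

Charges, for completeness, on one terminal carbon: the calculation assigns a charge of -0.27 e on C8 at the reactant end of the path and a charge of -0.26 e on C8 at the transition state.

Finally the energies. The convention for my later self: what follows is electronic energy at ωB97M-V/def2-TZVP on geometries from B3LYP-D3(BJ)/def2-SVP in the gas phase wherever nothing else is named, with each barrier counted from the minimum at the reactant end of the path. Between the two ends the calculation finds a reaction energy of 0.0 kcal/mol in electronic energy between the minima at the two ends of the path at ωB97M-V/def2-TZVP//B3LYP-D3(BJ)/def2-SVP in the gas phase. The climb to the boat saddle point comes out as a 44.7 kcal/mol barrier in electronic energy above the minimum at the reactant end of the path at ωB97M-V/def2-TZVP//B3LYP-D3(BJ)/def2-SVP in the gas phase. The blind forecast of 37.0 kcal/mol for the barrier in electronic energy above the minimum at the reactant end of the path at ωB97M-V/def2-TZVP//B3LYP-D3(BJ)/def2-SVP in the gas phase lies 7.7 kcal/mol under the calculated value.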